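Start with what sits on the reacting atoms, here in `c1ccc([CH:5]=[N+:3]=[N-:8])cc1.FC(F)[C:6]#[CH:9]>>FC(F)[C:6]1=[CH:9][N:8]=[N:3][C@H:5]1c1ccccc1`. You see a phenyl ring and one hydrogen on C5, and C5 is bound to N3, which is bound to the end nitrogen N8. In the other molecule, C6 carries the difluoromethyl group, and C9 is the bare end of the triple bond with its one hydrogen. The step drawn here, read from left to right, is a 1,3-dipolar cycloaddition of a diazo compound to an alkyne. Which bonds change as drawn? C5-C6 forms and N8-C9 forms. C6-C9 drops to a double bond and C5-N3 drops to a single bond. The product holds a five-membered ring, with the phenyl ring on the saturated carbon C5.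

What would you say from the drawing alone? The forecaster reasoned that the phenyl group would spread the charge of the diazo carbon and make the reactant less reactive. It reasoned that the difluoromethyl group would lower the alkyne's empty orbital and make C9 the more electrophilic carbon. The forecaster argued that joining C5 to C6 would pair the nucleophilic carbon with the less electrophilic end of the alkyne. That pairing should also place the phenyl and difluoromethyl groups on adjacent atoms. These effects should push the barrier up. And the energy of the whole step? The forecaster reasoned that trading a carbon-carbon pi bond and the weak diazo pi system for two new sigma bonds would make the step strongly downhill. Loss of phenyl conjugation with the dipole should trim that only slightly.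

How high is the barrier, then? Barriers are counted from the separated molecules; unless something else is named they are given in electronic energy, in the gas phase, at ωB97M-V/def2-TZVP//B3LYP-D3(BJ)/def2-SVP. The calculation gives a barrier in electronic energy above the separated molecules at ωB97M-V/def2-TZVP//B3LYP-D3(BJ)/def2-SVP in the gas phase that comes to 11.0 kcal/mol. The blind forecast of 17.0 kcal/mol for the barrier in electronic energy above the separated molecules at ωB97M-V/def2-TZVP//B3LYP-D3(BJ)/def2-SVP in the gas phase was 6.0 kcal/mol too high.

Now hold the geometries fixed and change the method: the barrier in electronic energy above the separated molecules in the gas phase, always with the saddle point and the minima on both sides as optimised at B3LYP-D3(BJ)/def2-SVP, comes to 7.1 kcal/mol at B3LYP-D3(BJ)/def2-SVP, 13.1 kcal/mol at B3LYP/6-31G(d), 10.0 kcal/mol at M06-2X/6-311+G(d,p), 6.5 kcal/mol at PBE0-D3(BJ)/def2-SVP and 11.0 kcal/mol at ωB97M-V/def2-TZVP. What does each method do beside the level of the optimisation? Set against B3LYP-D3(BJ)/def2-SVP, B3LYP/6-31G(d)//B3LYP-D3(BJ)/def2-SVP raises the barrier, counted from the separated molecules, by 6.0 kcal/mol, both in electronic energy in the gas phase. Next, set against B3LYP-D3(BJ)/def2-SVP, M06-2X/6-311+G(d,p)//B3LYP-D3(BJ)/def2-SVP raises the barrier, counted from the separated molecules, by 2.9 kcal/mol, both in electronic energy in the gas phase. For the third, set against B3LYP-D3(BJ)/def2-SVP, PBE0-D3(BJ)/def2-SVP//B3LYP-D3(BJ)/def2-SVP moves the barrier, counted from the separated molecules, by 0.6 kcal/mol, which counts as about the same, both in electronic energy in the gas phase.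

And if you surround the molecules with a continuum? Going from the gas phase to a conductor-like polarizable continuum model of acetonitrile at B3LYP-D3(BJ)/def2-SVP, in electronic energy, raises the barrier, counted from the separated molecules, by 2.1 kcal/mol, and going from the gas phase to the SMD (solvation model based on density) continuum model of acetonitrile at B3LYP-D3(BJ)/def2-SVP, in electronic energy, raises the barrier, counted from the separated molecules, by 1.8 kcal/mol. For the other medium, going from the gas phase to a conductor-like polarizable continuum model of toluene at B3LYP-D3(BJ)/def2-SVP, in electronic energy, raises the barrier, counted from the separated molecules, by 1.2 kcal/mol, and going from the gas phase to the SMD (solvation model based on density) continuum model of toluene at B3LYP-D3(BJ)/def2-SVP, in electronic energy, moves the barrier, counted from the separated molecules, by 1.0 kcal/mol, which counts as about the same.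

Where does the step lead? The calculation yields a reaction energy of -46.0 kcal/mol in electronic energy between the minima at the two ends of the path at B3LYP-D3(BJ)/def2-SVP in the gas phase. Next comes a reaction energy of -50.5 kcal/mol in electronic energy between the minima at the two ends of the path at ωB97M-V/def2-TZVP//B3LYP-D3(BJ)/def2-SVP in the gas phase. You also have a reaction energy of -56.8 kcal/mol in electronic energy between the separate, relaxed molecules of the two sides at ωB97M-V/def2-TZVP//B3LYP-D3(BJ)/def2-SVP in the gas phase. The blind forecast of -49.0 kcal/mol for the reaction energy in electronic energy between the separate, relaxed molecules of the two sides at ωB97M-V/def2-TZVP//B3LYP-D3(BJ)/def2-SVP in the gas phase was 7.8 kcal/mol too high.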